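`C[C:6](O)([OH:9])[C:3](C)(C)[O:7]O>>C[C@:6](O)([O:7]O)[C:3](C)(C)[OH:9]` shows two neighbouring carbon atoms exchanging their oxygen substituents. One carbon carries a methyl group and two hydroxyl groups, the other two methyl groups and a hydroperoxy group. C6-O7 and C3-O9 form, C6-O9 and C3-O7 break, and the four reacting atoms make up a ring of four at the transition state.

In e, and in the order reactant end of the path, transition state, product end, the labelled atoms bear these IAO charges, at B3LYP-D3(BJ)/def2-SVP: C6 0.39, 0.42, 0.38; O9 -0.54, -0.68, -0.55; C3 0.22, 0.26, 0.23; O7 -0.24, -0.44, -0.24. O7 is the inner oxygen of the hydroperoxy group and O9 the oxygen of the migrating hydroxyl group; of the three places it is at the transition state that O7 is most negative: by 0.20 e against the reactant end of the path, by 0.20 e against the product end; of the three places it is at the transition state that O9 is most negative: by 0.14 e against the reactant end of the path, by 0.13 e against the product end. Summed without regard to sign, the charge on the labelled atoms is larger at the transition state than at either end of the path.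

Once more in the order reactant end of the path, transition state, product end, the bonds that change have these Wiberg orders (IAO basis, at B3LYP-D3(BJ)/def2-SVP): C6-O7 0.03, 0.23, 0.93; C3-O9 0.03, 0.37, 0.95; C6-O9 0.97, 0.33, 0.03; C3-O7 0.93, 0.26, 0.03. C3-O7 ties the hydroperoxy group to the dimethyl-bearing carbon, and C6-O7 ties it to the carbon that keeps one hydroxyl group and its methyl group; among the bonds that form or break the one furthest along at the transition state is C3-O7, which breaks, at 74% of its change in bond order; the one least far along is C6-O7, which forms, at 23%. The synchronicity at the transition state is 0.73: it is counted over the bonds that form or break (C6-O7, C3-O9, C6-O9 and C3-O7), and 1 would mean that all of them have gone through the same share of their change in bond order. Reactant end of the path, transition state, product end: in that order, the sum of the Wiberg orders of the changing bonds that end at one atom: O7 (C6-O7 and C3-O7): 0.96, 0.49, 0.96, the transition state's the lowest of the three; O9 (C3-O9 and C6-O9): 1.00, 0.70, 0.98, the transition state's the lowest of the three. Lowest at the transition state, by 0.10 or more against both ends, in 95, neither lowest nor highest by that much in 5, highest in 0: that is how the sum of the orders of an atom's changing bonds stands in every 100 labelled atoms, in the steps computed for this set as this one was, that have two or more such bonds and are more negative at the transition state than at either end of the path; O7 is among the 95 with the lowest sum at the transition state; O9 is among the 95 with the lowest sum at the transition state. For this exchange of the hydroxyl and hydroperoxy groups between C6 and C3 the calculation gives a barrier of 82.5 kcal/mol in electronic energy above the minimum at the reactant end of the path at ωB97M-V/def2-TZVP//B3LYP-D3(BJ)/def2-SVP in the gas phase.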